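What sits on the reacting atoms? In `C=C/[CH:8]=[N+:9](/C)[O-:6]`, C8 carries a vinyl group and one hydrogen and is double-bonded to N9. N9 carries a methyl group and O6, with a positive formal charge on N9 and a negative one on O6. In `C1COC([C:4]#[CH:2])O1`, C4 carries a dioxolane group, a ring of five atoms with two oxygens in it, and C2 is the bare end of the triple bond with one hydrogen.

Which atoms can pair up? C8 and O6 are the two ends of one partner, C4 and C2 the two ends of the other, and two pairings can be drawn. On the path named substituted carbon at carbon, C8-C4 and O6-C2 form: `C=C/[CH:8]=[N+:9](/C)[O-:6].C1COC([C:4]#[CH:2])O1>>C=C[C@H:8]1[N:9](C)[O:6][CH:2]=[C:4]1C1OCCO1`. On the path named substituted carbon at oxygen, C8-C2 and O6-C4 form: `C=C/[CH:8]=[N+:9](/C)[O-:6].C1COC([C:4]#[CH:2])O1>>C=C[C@H:8]1[N:9](C)[O:6][C:4](C2OCCO2)=[CH:2]1`. The drawn products are `C=C[C@@H:8]1[C:4](C2OCCO2)=[CH:2][O:6][N:9]1C` and `C=C[C@@H:8]1[CH:2]=[C:4](C2OCCO2)[O:6][N:9]1C`, each with a new ring of five atoms. In both, C8-N9 drops to a single bond and C4-C2 drops from a triple to a double bond.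

What might the structures alone suggest? The forecaster reasoned that the substituted carbon at carbon path would bring the vinyl group and the dioxolane group onto adjacent ring carbons. It reasoned that the substituted carbon at oxygen path would keep these two groups apart and would set the dioxolane group next to the ring oxygen. It argued that a weak inductive pull of that group should slightly favour C8 bonding to C2. The forecaster expected that the substituted carbon at oxygen path would have the lower barrier.

Unless something else is named, an energy here is an electronic energy at ωB97M-V/def2-TZVP on geometries from B3LYP-D3(BJ)/def2-SVP in the gas phase and a barrier is counted from the complex of the two partners. As to the barriers, the blind forecast that the substituted carbon at oxygen path would have the lower barrier does not hold: the barrier in electronic energy above the complex of the two partners at ωB97M-V/def2-TZVP//B3LYP-D3(BJ)/def2-SVP in the gas phase on the substituted carbon at carbon path, 18.4 kcal/mol, and that on the substituted carbon at oxygen path, 19.0 kcal/mol, are about the same.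

How wide is the gap between them? The barrier in electronic energy above the complex of the two partners at ωB97M-V/def2-TZVP//B3LYP-D3(BJ)/def2-SVP in the gas phase of the substituted carbon at oxygen path and that of the substituted carbon at carbon path lie 0.6 kcal/mol apart, which counts as about the same. The substituted carbon at carbon path and the substituted carbon at oxygen path lie too close to name a winner.

Where do the two paths end? The reaction energy in electronic energy between the minima at the two ends of the path at ωB97M-V/def2-TZVP//B3LYP-D3(BJ)/def2-SVP in the gas phase on the substituted carbon at carbon path, -41.6 kcal/mol, and that on the substituted carbon at oxygen path, -42.0 kcal/mol, are about the same.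

How far have the bonds come at the saddle points? Bond orders are Wiberg bond orders in the IAO basis, at B3LYP-D3(BJ)/def2-SVP. The transition state is early in both paths. Of the two forming bonds at C8 and O6 on the one path, C8-C4 has made 32% of its change in bond order at the transition state of the substituted carbon at carbon path, and O6-C2 has made 35% of its change in bond order. At the transition state of the substituted carbon at carbon path, O6-C2 and C8-C4 are about equally far along. The other pairing has its own count: C8-C2 has made 34% of its change in bond order at the transition state of the substituted carbon at oxygen path, and O6-C4 has made 32% of its change in bond order. The two paths are about the same in the mean share of their change in bond order that the two forming bonds have made and the synchronicity, all at the transition state.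

One question remains: what does the method used for the geometries give on its own? It yields a barrier of 16.7 kcal/mol in electronic energy above the complex of the two partners at B3LYP-D3(BJ)/def2-SVP in the gas phase on the substituted carbon at carbon path. Beside that stands a barrier of 18.3 kcal/mol in electronic energy above the complex of the two partners at B3LYP-D3(BJ)/def2-SVP in the gas phase on the substituted carbon at oxygen path.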